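How high is the barrier when this imine and acetamide exchange partners at their carbons, and how far does that barrier depend on the method of calculation?

Read the groups off the drawing, `[H]/N=[CH:4]\[C:8]#C.C[C:6](N)=[O:2]>>[H]/N=[CH:4]\[O:2][C@:6](C)(N)[C:8]#C`: in the imine, C4 bears one hydrogen and a double bond to nitrogen and holds the ethynyl group through C8, while in acetamide C6 bears a methyl group, an amino group and the double bond to O2. The steps classed with this one are steps that start from two molecules, taken from a public data set and computed anew; they share one pattern of bonds with it: a carbon-carbon bond forms, a carbon-oxygen bond forms, a carbon-carbon bond breaks and a carbon-oxygen double bond becomes a single bond. For the class it counts which bonds change and which of them share an atom, nothing else in the molecules; no member has more than 10 non-hydrogen atoms.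

In this step C6-C8 forms, between the amide carbon and the ethynyl group. O2-C4 forms, between the amide oxygen and the imine carbon. C4-C8 breaks, the bond that held the ethynyl group on the imine carbon. C6-O2 drops to a single bond. At the saddle point the reacting atoms C4, C8, C6 and O2 form a ring of four atoms. The product is `[H]/N=[CH:4]\[O:2][C@:6](C)(N)[C:8]#C`, and what is new in it is the oxygen bridge between two carbons: O2 now bears C4 and C6. C4 now bears its hydrogen, its double bond to nitrogen and O2. C6 now bears four different groups, the methyl, the amino, the oxygen and the ethynyl group, and is drawn as a stereocentre.

On geometries from B3LYP-D3(BJ)/def2-SVP throughout: electronic energies in the gas phase, with barriers from the separated molecules. The barrier of this step: 73.9 kcal/mol at M06-2X/def2-TZVP; 74.1 kcal/mol at ωB97M-V/def2-TZVP; the move, +0.2 kcal/mol. In its class, 73 steps computed alike, the same change comes to +0.9 kcal/mol in the median and to between -0.5 kcal/mol and +1.5 kcal/mol in eight of ten: this step lies inside that span. The class moves by +0.9 kcal/mol in the median, by less than its allowance; on a single step the median may help or not; the barrier at ωB97M-V/def2-TZVP of a next step computed alike is estimated by its barrier at M06-2X/def2-TZVP with the class's median added, give or take 1.4 kcal/mol: in the class itself that held for eight of ten or more of the steps. With nothing added this step's barriers at M06-2X/def2-TZVP and at ωB97M-V/def2-TZVP lie 0.2 kcal/mol apart; the class's median added gives a sum of 74.8 kcal/mol, 0.7 kcal/mol away: within the allowance; on this step the median added makes the miss larger, not smaller. This step is itself among the 73 steps counted.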